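`O=[CH:2][O:8]N[CH:5]=[O:1]`

Two formyl groups sit on the reacting framework, one on oxygen O8 and one on the neighbouring nitrogen: `O=[CH:2][O:8]N[CH:5]=[O:1]>>O=[CH:2][O:1][C@@H:5]1N[O:8]1`. A class here gathers steps in which the same bonds change; in this step two carbon-oxygen bonds form, a carbon-oxygen bond breaks and a carbon-oxygen double bond becomes a single bond; its fellow members are steps that start from one molecule, from two public data sets, recomputed here. Membership goes by the changing bonds and by which of them share an atom, not by what else the molecule bears; the largest member has 10 non-hydrogen atoms.

What does each reacting atom carry? C2 is the carbon of the formyl group on O8: it bears one hydrogen and a doubly bonded oxygen. C5 is the carbon of the formyl group on the nitrogen: it bears one hydrogen and is doubly bonded to O1. O8 is singly bonded to C2 and to the nitrogen, and the nitrogen bears one hydrogen. The reactant is an open chain and holds no ring.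

Which bonds change, and between which atoms? C2-O8 breaks and C5-O8 forms. C2-O1 forms, and C5-O1 drops to a single bond. At the saddle point the reacting atoms form a ring of four atoms.

What is new in the product? O8 now closes a ring of three atoms with C5 and the nitrogen. C5 bears its hydrogen and O1 as well, and O1 carries the formyl group of C2.

Measured from the minimum at the reactant end of the path, the two barriers share one level, B3LYP-D3(BJ)/def2-SVP in the gas phase, which also gave geometries and harmonic frequencies; in this class one molecule passes through the saddle point. Zero-point energy is what a molecule's vibrations keep at absolute zero; a barrier takes in its change from starting point to saddle point. This step's barrier goes from 67.5 kcal/mol in electronic energy to 66.3 kcal/mol with zero-point energy: by -1.2 kcal/mol. 65 steps of the class are counted: their median correction is -1.8 kcal/mol, and four of five run from -3.2 kcal/mol to -1.1 kcal/mol; this step's correction lies inside that range. For a further step of the class: its electronic barrier less 1.8 kcal/mol, margin 1.4 kcal/mol: enough in at least four of five counted steps. What the median correction gives here, 65.7 kcal/mol, misses the computed 66.3 kcal/mol by 0.6 kcal/mol: inside the margin.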